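The bonds to be made and broken stand in the labelled reaction `O1CC=C2[C@@H](C=C)[C@H](O[C@@H]3O[C@H:1]([C@@H:7]([C@@H]([C@H]3O)O)[O:4][C:5](C)=[O:2])CF)OC=C2C1=O>>O[C@H]1[CH:7]=[C:1](O[C@H]([C@@H]1O)O[C@H]1[C@@H](C2=CCOC(C2=CO1)=O)C=C)CF.[C:5]([OH:2])(=[O:4])C`: O2-H1 forms, while C7-O4 and C1-H1 break. C5-O2 becomes a single bond, O4-C5 becomes a double bond, and C1-C7 turns into a double bond. In kind, the step is a loss of acetic acid from an acetate. The reactant holds a six-membered ring with one oxygen in it. C1 and C7 are neighbours in this ring. C1 bears H1, a fluoromethyl group and the ring oxygen; C7 bears O4 of the acetate group, whose carbonyl oxygen is O2 on C5. The other ring neighbour of C7 bears a hydroxyl group. H1 has to pass from C1 to O2, an atom of the acetate group on the adjacent carbon. What, then, do the geometries look like? Has C7-O4 stretched further than C1-H1, and how much of O2-H1 is present at the saddle point?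

The calculation places C7-O4 at 1.44 Å at the path's start and C1-H1 at 1.09 Å at the path's reactant end. Against these stand lengths of 1.38 Å for O2-H1 and 2.11 Å for C7-O4 and 1.28 Å for C1-H1 at the saddle. For comparison, the optimised acetic acid has O2-H1 at 0.98 Å at the product end of the path. How do the bond orders describe the same structure? Here Wiberg bond orders are those of GFN2-xTB. The three bonds that form or break carry a bond order of 0.32 for O2-H1 in the transition state, a bond order of 0.26 for C7-O4 and a bond order of 0.48 for C1-H1. The three remaining bonds of the acetate group and the ring carry a bond order of 1.43 for C5-O2, a bond order of 1.46 for O4-C5 and a bond order of 1.33 for C1-C7.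

How high does the barrier lie, and where does the step lie in energy? Structures and energies were taken from a neural network potential named OrbMol v2. The potential aims to copy ωB97M-V in def2-TZVPD. Electronic energies were corrected by a small network taught on related steps at the potential's target DFT level. For the energies, counting starts at the reactant-side minimum, with gas-phase electronic energy. The calculation yields an activation barrier of 51.5 kcal/mol. The step comes out with a 4.5 kcal/mol reaction energy, between the path's two minima, where the products lie together as one complex. One starting conformer lies behind the barrier. The electronic energies contain no zero-point energy, and a hydrogen moves in this step. The drawing leaves out a hydrogen bond from a hydroxyl hydrogen to O4, present at the transition state and at the end.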